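The forecaster saw the structures, the bonds that change, the level and the medium, and it saw no number from the calculation. Here is the step as drawn: `NC(=O)[C:7]([CH2:4][O:1][CH:2]=[CH2:8])=[CH2:9]>>NC(=O)[C:7](=[CH2:4])[CH2:9][CH2:8][CH:2]=[O:1]`.

The step drawn here, read from left to right, is a Claisen-type [3,3]-sigmatropic rearrangement of an allyl vinyl or allyl aryl ether, sulfide or amine.

On the left, O1 joins a vinyl group, C2 and C8, to C4. C4 is a methylene carbon on C7, C7 carries the amide group, and C7 is double-bonded to the methylene end C9. Going to the right, C8-C9 forms and O1-C4 breaks. C2-O1 rises to a double bond and C4-C7 rises to a double bond, while C8-C2 and C7-C9 each drop to a single bond. The right side therefore has an aldehyde at C2 and a methylene end at C4.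

The forecaster reasoned that the amide group on C7 was the only substituent that could matter. It judged that a conjugating group on this central carbon would neither help nor hurt the transition state strongly. The forecaster thought that the amide would still loosen O1-C4 a bit sooner than in the same step without the group. It expected the barrier to come out slightly below that of the unsubstituted parent. The forecaster reasoned that the breaking bond should be further along than the forming one. It guessed a distance for C8-C9 and a distance for O1-C4 at the transition state. The forecaster concluded that one bond partly broken and the other partly formed would place the transition state centrally between reactant and product.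

Now the energies. For these, barriers are counted from the reactant at its lowest located minimum; unless something else is named they are given in electronic energy, in the gas phase, at ωB97M-V/def2-TZVP//B3LYP-D3(BJ)/def2-SVP. Over the whole step the calculation reports a reaction energy in electronic energy between the separate, relaxed molecules of the two sides at ωB97M-V/def2-TZVP//B3LYP-D3(BJ)/def2-SVP in the gas phase that comes to -17.5 kcal/mol.

What does a solvent do to the climb? Two settings answer that. Going from the gas phase to the SMD (solvation model based on density) continuum model of toluene at B3LYP-D3(BJ)/def2-SVP, in electronic energy, moves the barrier, counted from the reactant at its lowest located minimum, by 0.9 kcal/mol, which counts as about the same. In the second setting, going from the gas phase to the SMD (solvation model based on density) continuum model of acetonitrile at B3LYP-D3(BJ)/def2-SVP, in electronic energy, lowers the barrier, counted from the reactant at its lowest located minimum, by 1.1 kcal/mol.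

Next comes the height of the climb itself, and how it depends on the functional and basis set. Keeping the structures of the saddle point and of the minima on both sides as B3LYP-D3(BJ)/def2-SVP gave them, the barrier in electronic energy above the reactant at its lowest located minimum in the gas phase is 26.3 kcal/mol at B3LYP-D3(BJ)/def2-SVP, 24.3 kcal/mol at B3LYP-D3(BJ)/6-31G(d), 31.1 kcal/mol at M06-2X/6-311+G(d,p), 32.8 kcal/mol at ωB97X-D/def2-SVP and 31.0 kcal/mol at ωB97M-V/def2-TZVP. The blind forecast of 26.5 kcal/mol for the barrier in electronic energy above the reactant at its lowest located minimum at ωB97M-V/def2-TZVP//B3LYP-D3(BJ)/def2-SVP in the gas phase came out 4.5 kcal/mol too low.

On to the geometry. At the saddle point the reacting atoms form a ring of six atoms, in the chair shape. The carbon-oxygen bond that breaks starts from O1-C4 at 1.43 Å at the reactant end of the path. The saddle point has O1-C4 at 1.92 Å at the transition state. The forecast of 1.92 Å for O1-C4 came out exactly right, which counts as a hit.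

The new carbon-carbon bond finishes as C8-C9 at 1.55 Å at the product end of the path. Its two ends at the saddle point give C8-C9 at 2.36 Å at the transition state. The forecast of 2.26 Å for C8-C9 came out 0.10 Å too short, which counts as a hit.

As for the course of the step, the path has a single stage. How far have the bonds come at the top? Here, charges are IAO charges and bond orders are Wiberg bond orders in the IAO basis, at B3LYP-D3(BJ)/def2-SVP. The calculation has O1-C4 with a bond order of 0.44 at the transition state and C8-C9 with a bond order of 0.31. Around the ring stand C2-O1 with a bond order of 1.36 and C4-C7 with a bond order of 1.35, along with C8-C2 with a bond order of 1.54 and C7-C9 with a bond order of 1.51. Oxygen carries a charge of -0.34 e on O1 at the reactant end of the path and a charge of -0.43 e on O1 at the transition state.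

O1-C4 has made 53% of its change in bond order, and C8-C9 has made 32% of its change in bond order. At the transition state, C8-C9 is less advanced than O1-C4. The two forming and breaking bonds have made 42% of their change in bond order on average at the transition state, and the optimised structure has a synchronicity of 0.75 at the transition state. The blind forecast that the transition state would be central holds: this is a central transition state.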